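The ring in which the bonds change holds five atoms, and the reaction of the (methoxycarbonyl)methyl member displays them by their labels: `COC(=O)[C:6](C)=[N+:2]=[N-:7].COC(=O)C[C:3]#[C:8]C>>COC(=O)C[C:3]1=[C:8](C)[C@:6](C)(C(=O)OC)[N:2]=[N:7]1`. C6, N2 and N7 belong to the diazo compound `COC(=O)[C:6](C)=[N+:2]=[N-:7]`, and C3 and C8 belong to the alkyne `C[C:8]#[C:3]CC(=O)OC`. Two bonds form, C6-C8 and N7-C3, and these two close the ring in the same step. C6-N2 drops to a single bond. C8-C3, a triple bond in the alkyne, is drawn as a double bond in the product.

The diazo compound is the same throughout the series: C6 carries a methyl group and an ester group. C8 carries a methyl group in every alkyne. The variation sits on C3, directly on a ring atom of the product, at the carbon that takes up the new bond to N7. The other three alkynes are `CC#CC1OCCO1`, `CC#Cc1ncco1` and `CC#Cc1ccoc1`.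

Read atom by atom, the groups differ as follows. In the (methoxycarbonyl)methyl member, C3 is bonded to a methylene carbon, and that carbon carries an ester group. In the 1,3-dioxolan-2-yl member, C3 is bonded to a ring carbon that bears both oxygen atoms of a saturated ring. In the oxazol-2-yl member, the carbon on C3 lies between the nitrogen and the oxygen of its ring. In the 3-furyl member, the carbon on C3 has two ring carbons as neighbours, and the ring oxygen lies beyond one of them.

The drawings sort these members into two pairs. In the (methoxycarbonyl)methyl and 1,3-dioxolan-2-yl members, the atom attached to C3 has four single bonds. In the oxazol-2-yl and 3-furyl members, that atom is part of a double bond within its ring. The ring at the transition state and the atoms that take up the new bonds are the same in all four.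

Two questions are open. How high is the barrier for each group on C3? And which other quantity changes from member to member along with it?

Unless the sentence names something else, read every energy as electronic energy at ωB97M-V/def2-TZVP on geometries from B3LYP-D3(BJ)/def2-SVP in the gas phase and every barrier as measured from the complex of the two partners. Within the first pair, the barrier in electronic energy above the complex of the two partners at ωB97M-V/def2-TZVP//B3LYP-D3(BJ)/def2-SVP in the gas phase for the 1,3-dioxolan-2-yl member, 25.4 kcal/mol, is lower than that for the (methoxycarbonyl)methyl member, 27.3 kcal/mol. Within the second pair, the barrier in electronic energy above the complex of the two partners at ωB97M-V/def2-TZVP//B3LYP-D3(BJ)/def2-SVP in the gas phase for the oxazol-2-yl member, 25.8 kcal/mol, and that for the 3-furyl member, 26.6 kcal/mol, are about the same. Across the four members the calculation gives a range of 1.9 kcal/mol between the lowest and the highest value of the barrier in electronic energy above the complex of the two partners at ωB97M-V/def2-TZVP//B3LYP-D3(BJ)/def2-SVP in the gas phase in the series.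

The reaction energy is the first quantity to set beside these barriers. In the calculation, in rising order of the reaction energy in electronic energy between the minima at the two ends of the path at ωB97M-V/def2-TZVP//B3LYP-D3(BJ)/def2-SVP in the gas phase: the oxazol-2-yl member, -43.1 kcal/mol, and the 1,3-dioxolan-2-yl member, -42.8 kcal/mol, and the (methoxycarbonyl)methyl member, -42.7 kcal/mol, and the 3-furyl member, -42.3 kcal/mol, about the same.

Next come the distances at the saddle point. N7-C3 forms at the carbon that bears the varied group. Among the optimised structures, in rising order of the length of N7-C3 at the transition state: the (methoxycarbonyl)methyl member, 2.17 Å, and the 1,3-dioxolan-2-yl member, 2.18 Å, about the same; the 3-furyl member, 2.23 Å, and the oxazol-2-yl member, 2.24 Å, about the same.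

What of the other forming bond, on the side of the ring that carries the methyl group of C8? The optimised structures of the first pair have C6-C8 at 2.30 Å at the transition state of the (methoxycarbonyl)methyl member and C6-C8 at 2.31 Å at the transition state of the 1,3-dioxolan-2-yl member. Those of the second pair have C6-C8 at 2.29 Å at the transition state of the oxazol-2-yl member and C6-C8 at 2.29 Å at the transition state of the 3-furyl member.

How far have the bonds come at this point of the path? The bond orders are of Wiberg's kind, in the IAO basis, at B3LYP-D3(BJ)/def2-SVP. In the calculation, the transition state is early in all four members. For the first pair, on average the two forming bonds stand at 28% of their change in bond order at the transition state of the (methoxycarbonyl)methyl member, and on average the two forming bonds stand at 27% of their change in bond order at the transition state of the 1,3-dioxolan-2-yl member. For the second pair, on average the two forming bonds stand at 27% of their change in bond order at the transition state of the oxazol-2-yl member, and on average the two forming bonds stand at 28% of their change in bond order at the transition state of the 3-furyl member.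

One quantity remains: how evenly do the bonds of the ring change? The first pair carries a synchronicity of 1.00 at the transition state of the (methoxycarbonyl)methyl member and a synchronicity of 1.00 at the transition state of the 1,3-dioxolan-2-yl member. The second pair carries a synchronicity of 0.94 at the transition state of the oxazol-2-yl member and a synchronicity of 0.97 at the transition state of the 3-furyl member.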